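What has to change in `[CH:6]#[CH:2].CC(C)O[BH:8]OC(C)C>>CC(C)O[B:8](OC(C)C)[CH:6]=[CH2:2]`, and how high is the barrier for it?

C6-B8 and C2-H8 have to be made, and B8-H8 has to be broken. As drawn, from left to right, this step is a hydroboration of an alkyne by a free monomeric borane, boron and hydrogen adding to one side over four centres. The alkyne is ethyne, `[CH:6]#[CH:2]`: C6 and C2 are joined by a triple bond, and each of these two carbons carries one hydrogen of its own. The two ends of ethyne are equivalent as drawn, and the labels give boron to C6 and H8 to C2. The borane is `CC(C)O[BH:8]OC(C)C`, and its boron atom, B8, has three neighbours: H8 and two oxygen atoms. Each of those oxygens carries an isopropyl group. No atom in either molecule bears a formal charge. The product, `[CH2:2]=[CH:6][B:8](OC(C)C)OC(C)C`, has a double bond between C6 and C2. C6 now bears boron and its own hydrogen, and C2 bears the former H8 and its own hydrogen. B8 now has a carbon neighbour where it had H8.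

Geometries from B3LYP-D3(BJ)/def2-SVP; on them electronic energies in the gas phase, barriers from the separated molecules. -0.3 kcal/mol: by so much this step's barrier moves from M06-2X/def2-TZVP, 35.9 kcal/mol, to ωB97M-V/def2-TZVP, 35.6 kcal/mol. That move has a median of -0.5 kcal/mol in its class (67 steps computed alike) and runs from -1.3 kcal/mol to -0.2 kcal/mol in eight of ten: this step lies inside that span. The class's median move is small, -0.5 kcal/mol, so it is the allowance that counts; for a next step of this class computed alike, add the class's median to its barrier at M06-2X/def2-TZVP and allow 0.8 kcal/mol either way for the barrier at ωB97M-V/def2-TZVP: eight of ten or more of the counted steps lay inside. Taken as it is, this step's barrier at M06-2X/def2-TZVP misses the one at ωB97M-V/def2-TZVP by 0.3 kcal/mol; once the median is added the distance is 0.2 kcal/mol (the sum: 35.4 kcal/mol): within the allowance. This step is one of the 67 steps counted.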